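`COc1ccc[n:3][c:8]1[N:1]=[N+:2]=[N-:7]`

A: On the left, C8 carries the azide group through N1, with N2 in the middle of the chain and N7 at its end. The ring nitrogen N3 stands next to C8, and the ring carbon on the other side of C8 bears the methoxy group.

B: Write the step out.

A: As drawn: `COc1ccc[n:3][c:8]1[N:1]=[N+:2]=[N-:7]>>COc1ccc[n:3]2[c:8]1[n:1][n:2][n:7]2`.

B: And what has to change?

A: N3-N7 forms. Go round the new ring of the product: N3, C8, N1, N2, N7, then back to N3. The formal charges drawn on N2 and N7 on the left are absent on the right, and the methoxy group stays on its carbon.

B: Give it its name.

A: As drawn, from left to right, this step is an azide-tetrazole ring closure.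

B: Where do the structures come from?

A: The saddle point and the minima on both sides were optimised at B3LYP-D3(BJ)/def2-SVP, in the gas phase. Each of the three other levels is a single point on those structures.

B: Then the questions are open. How high is the saddle point above the azide at the level of the optimisation? Where does the product lie? And what do the other levels give for both numbers?

A: Take the optimisation level as the start, then one change at a time: the basis set, then the functional, then both. Unless something else is named, an energy here is an electronic energy at B3LYP-D3(BJ)/def2-SVP in the gas phase, and a barrier is counted from the reactant at its lowest located minimum. The calculation gives the step a barrier of 20.0 kcal/mol in electronic energy above the reactant at its lowest located minimum at B3LYP-D3(BJ)/def2-SVP in the gas phase. The two sides are separated by a reaction energy in electronic energy between the separate, relaxed molecules of the two sides at B3LYP-D3(BJ)/def2-SVP in the gas phase that comes to -1.2 kcal/mol.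

B: Same functional, other basis set: what comes out?

A: This saddle point then has a barrier of 20.8 kcal/mol in electronic energy above the reactant at its lowest located minimum at B3LYP-D3(BJ)/def2-TZVP//B3LYP-D3(BJ)/def2-SVP in the gas phase. For the two sides there is a reaction energy in electronic energy between the separate, relaxed molecules of the two sides at B3LYP-D3(BJ)/def2-TZVP//B3LYP-D3(BJ)/def2-SVP in the gas phase that comes to -0.4 kcal/mol. Going from B3LYP-D3(BJ)/def2-SVP to B3LYP-D3(BJ)/def2-TZVP//B3LYP-D3(BJ)/def2-SVP, in electronic energy in the gas phase, moves the barrier, counted from the reactant at its lowest located minimum, by 0.8 kcal/mol, which counts as about the same.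

B: Now the other functional, with the basis set of the optimisation. What are the two numbers there?

A: The step has a barrier of 21.8 kcal/mol in electronic energy above the reactant at its lowest located minimum at ωB97X-D/def2-SVP//B3LYP-D3(BJ)/def2-SVP in the gas phase. The two sides are separated by a reaction energy in electronic energy between the separate, relaxed molecules of the two sides at ωB97X-D/def2-SVP//B3LYP-D3(BJ)/def2-SVP in the gas phase that comes to -5.1 kcal/mol. Going from B3LYP-D3(BJ)/def2-SVP to ωB97X-D/def2-SVP//B3LYP-D3(BJ)/def2-SVP, in electronic energy in the gas phase, raises the barrier, counted from the reactant at its lowest located minimum, by 1.8 kcal/mol.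

B: That leaves both changes at once. What does the remaining level give?

A: The saddle point there has a barrier of 22.6 kcal/mol in electronic energy above the reactant at its lowest located minimum at ωB97X-D/def2-TZVP//B3LYP-D3(BJ)/def2-SVP in the gas phase. For the two sides the calculation has a reaction energy in electronic energy between the separate, relaxed molecules of the two sides at ωB97X-D/def2-TZVP//B3LYP-D3(BJ)/def2-SVP in the gas phase that comes to -4.7 kcal/mol. Going from B3LYP-D3(BJ)/def2-SVP to ωB97X-D/def2-TZVP//B3LYP-D3(BJ)/def2-SVP, in electronic energy in the gas phase, raises the barrier, counted from the reactant at its lowest located minimum, by 2.6 kcal/mol.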